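I start with what the forecaster could see: two drawn structures, the list of bonds that change, and the question. It saw no energy, no distance, no frequency. I take the same starting point.

The reaction is `C[CH3:9].C[C-:7]=[N+:1]=[N:4]N>>C/[C:7](=[N:1]/[NH:4]N)[CH2:9]C`. To name the two molecules: partner A is `C[C-:7]=[N+:1]=[N:4]N`, which bears N1, N4 and C7, and partner B is `C[CH3:9]`, which bears H9 and C9. I read the drawing. C7 carries a methyl group and a formal negative charge. N1 carries the formal positive charge. N4 carries an amino group. C9 is a carbon of the alkane and H9 sits on it. I go through the changes as drawn. C9-C7 forms. N4-H9 forms. C9-H9 breaks. I count the atoms involved: C7, N1, N4, H9, C9. That is a ring of five atoms at the transition state.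

Now the forecaster's reasoning. The forecaster reasoned that the amino group on N4 would make that nitrogen more willing to accept the hydrogen. It reasoned that the two methyl groups would give hardly any help. The forecaster thought the carbon-hydrogen bond of an unactivated alkane should be strong and nonpolar. It expected this bond to need a long stretch before the new bonds could pay back. On the barrier, the forecaster concluded that the cost should lie above that of ordinary polar additions. On the position, the forecaster assumed a strong release of energy overall, which should keep the transition state from being product-like. It reasoned that the breaking of the alkane bond would pull the transition state toward the middle. It expected the hydrogen in flight, with the old bond to carbon stretched and the new bond to nitrogen still long.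

I move on to the calculation. Where do the atoms stand at the saddle point? The calculation gives C9-C7 at 2.34 Å and N4-H9 at 1.34 Å and C9-H9 at 1.33 Å at the transition state. For reference, the hydrogen starts from a C9-H9 distance of 1.10 Å at the reactant end of the path and arrives at an N4-H9 distance of 1.02 Å at the product end of the path. What moves in the reactive mode? The calculation gives a single imaginary frequency of 1398i cm-1. Within that mode, C9-H9 makes up 51% of the stretching of the three forming and breaking bonds in the imaginary mode, and N4-H9 makes up 48% of the stretching of the three forming and breaking bonds in the imaginary mode. As for the carbon-carbon contact, C9-C7 makes up 1% of the stretching of the three forming and breaking bonds in the imaginary mode.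

How far have the bonds changed? A convention is due here: charges are IAO charges and bond orders are Wiberg bond orders in the IAO basis, at B3LYP-D3(BJ)/def2-SVP. On that scale, the three forming and breaking bonds have made 41% of their change in bond order on average at the transition state. On the course of the path, the path has a single stage.

Now the height. The convention for energies: unless something else is named, an energy here is an electronic energy at ωB97M-V/def2-TZVP on geometries from B3LYP-D3(BJ)/def2-SVP in the gas phase, and a barrier is counted from the separated molecules. The calculation gives a barrier of 37.4 kcal/mol in electronic energy above the separated molecules at ωB97M-V/def2-TZVP//B3LYP-D3(BJ)/def2-SVP in the gas phase.

I go through the verdicts one by one. On the barrier: the blind forecast of 38.0 kcal/mol for the barrier in electronic energy above the separated molecules at ωB97M-V/def2-TZVP//B3LYP-D3(BJ)/def2-SVP in the gas phase came out 0.6 kcal/mol too high, which counts as a hit. On the position of the transition state: the blind forecast that the transition state would be central holds: this is a central transition state. On the bond to nitrogen: the blind forecast of 1.40 Å for N4-H9 at the transition state came out 0.06 Å too long, which counts as a hit. On the bond to carbon: the forecast of 1.30 Å for C9-H9 came out 0.03 Å too short, which counts as a hit.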